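`C[C:6](C)=[N+:2]=[CH-:4].C[CH:7]=O`

Two methyl groups sit on C6 of `C[C:6](C)=[N+:2]=[CH-:4]`, and C6 is doubly bonded to N2; N2 carries a formal positive charge and is doubly bonded in turn to C4, a carbon with one hydrogen and a formal negative charge. Its partner `C[CH:7]=O` is acetaldehyde, in which C7 carries a methyl group, a doubly bonded oxygen and H7. The reaction as drawn is `C[C:6](C)=[N+:2]=[CH-:4].C[CH:7]=O>>C[C:7](=O)[C:6](C)(C)[N:2]=[CH2:4]`. In this step a carbon-carbon bond forms, a carbon-hydrogen bond forms, a carbon-hydrogen bond breaks and a carbon-nitrogen double bond becomes a single bond; the steps of its class, steps that start from two molecules, taken from a public data set and computed anew, all share this pattern of bonds between the same elements. The class takes in which changing bonds share an atom and leaves out all else in a structure; in size the members go up to 9 non-hydrogen atoms.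

The four changes fall on five atoms. C6-C7 forms and joins the two molecules, linking the carbon with the two methyl groups to the carbonyl carbon. C7-H7 breaks and C4-H7 forms, at the carbon on the other side of N2. C6-N2 drops to a single bond. H7, C6 and C7 each stand in two of these changes, while C4 and N2 each stand in one. In `C[C:7](=O)[C:6](C)(C)[N:2]=[CH2:4]` the new bonds are C6-C7 and C4-H7. C6 now bears two methyl groups, N2 and C7, and C7 is a ketone carbon bearing a methyl group, the oxygen and C6. C4 is a methylene end, and the formal charges of N2 and C4 are gone.

The two barriers are taken from the separated molecules; one level serves throughout, B3LYP-D3(BJ)/def2-SVP, for geometries and harmonic frequencies too; free energies are for ideal gases at 1 atm each, 298.15 K; in this class two molecules meet at the saddle point. A Gibbs free energy of activation adds to the electronic barrier the changes in zero-point energy, thermal enthalpy and, times minus the temperature, entropy. +12.5 kcal/mol: that is the correction of this step, whose barrier is 16.7 kcal/mol in electronic energy and 29.2 kcal/mol in free energy. At the saddle point the two partners travel and tumble as one body; the free motion that is lost shows in the entropy term, +13.4 kcal/mol by itself. Counted over 47 of the class's steps, the correction has a median of +9.7 kcal/mol; the middle four fifths reach from +8.0 kcal/mol to +11.7 kcal/mol; the step told here lies over that range. For a further step of the class: its electronic barrier plus 9.7 kcal/mol, margin 2.0 kcal/mol: enough in at least four of five counted steps. For this step the sum is 26.4 kcal/mol, the computed barrier 29.2 kcal/mol: a gap of 2.8 kcal/mol, outside the margin.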